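`CCC(=O)C[CH2:5][C:7](C)(C)[Se@@:2](C)=[O:4]>>CCC(=O)C[CH:5]=[C:7](C)C.C[Se:2][OH:4]`

`C[Se@:2](=[O:4])[C:7](C)(C)[CH2:5]CC(F)(F)F>>C[Se:2][OH:4].C[C:7](C)=[CH:5]CC(F)(F)F`

The two reactions drawn here belong to one class: read from left to right, each is a selenoxide syn elimination.

The propanoyl member and the trifluoromethyl member share one reacting core. Selenium Se2 carries a methyl group, the oxygen O4 and the carbon C7. C7 bears two methyl groups of its own and is bonded to C5, a methylene carbon whose hydrogen H5 passes to O4. In both reactions H5-O4 forms, H5-C5 breaks, C7-Se2 breaks, Se2-O4 drops to a single bond, and C5-C7 rises to a double bond.

The one group that is changed stands beyond C5. C5 is bonded to a second methylene carbon, and that carbon carries a propanoyl group in the propanoyl member and a trifluoromethyl group in the trifluoromethyl member. This methylene carbon is next to a reacting atom and keeps all its bonds, so one carbon separates the changed group from C5.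

Each reaction gives two molecules: an alkene with its double bond between C5 and C7, and a selenium product in which Se2 holds its methyl group and O4, with the former H5 now on O4. The selenium product is common to both members. The alkene of the propanoyl member is also a ketone, and that of the trifluoromethyl member keeps its three fluorines.

The geometries come from B3LYP-D3(BJ)/def2-SVP for both kinds of energy, the harmonic frequencies from the same level; gaps of 1.0 kcal/mol or less are left uncalled; the barriers are given at B3LYP-D3(BJ)/def2-SVP, in the gas phase, all of them; for either member a barrier is the height above the reactant at its lowest located minimum; a free energy here means 298.15 K and an ideal gas at 1 atm for every molecule.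

In electronic energy the calculation gives 18.6 kcal/mol for the propanoyl member and 17.3 kcal/mol for the trifluoromethyl member; the trifluoromethyl member's is the lower by 1.3 kcal/mol.

For the propanoyl member the barrier in free energy is 12.1 kcal/mol, for the trifluoromethyl member it is 13.2 kcal/mol; the propanoyl member's is the lower by 1.1 kcal/mol.

Going from electronic energy to free energy, the barrier of the propanoyl member moves by -6.5 kcal/mol, that of the trifluoromethyl member by -4.1 kcal/mol: the gap (the trifluoromethyl member's barrier less the propanoyl member's) goes from -1.3 kcal/mol to +1.1 kcal/mol and so moves by 2.4 kcal/mol.

Across 76 counted pairs of 74 reactions in this class, a gap moves by 0.4 kcal/mol in the median where a barrier moves by 3.9 kcal/mol (sizes alone), and by 0.9 kcal/mol or less in eight pairs of ten; of the 50 pairs whose gap is called in electronic energy, the order in free energy is the same in 40, the reverse in 1 and too close to call in 9; this pair is one of those counted.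

With a further pair of the class in view, the gap in electronic energy carries over to free energy as it is, within 0.9 kcal/mol in eight cases of ten; a barrier by itself moves by 3.9 kcal/mol in the median, at least twice as far as a gap (0.4 kcal/mol); none of these numbers says how accurate the harmonic treatment is.

This pair's gap moves by 2.4 kcal/mol, beyond the allowance of 0.9 kcal/mol; the order of the two turns round, from the trifluoromethyl member as the lower in electronic energy to the propanoyl member in free energy.

How often such an estimate holds was counted on some computed cases of the class; for further cases it may hold less often.

The electronic barriers are better taken from ωB97M-V/def2-TZVP, which on the same geometries gives 24.4 kcal/mol for the propanoyl member and 25.1 kcal/mol for the trifluoromethyl member. By those values the two barriers are too close to rank.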